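`Br[C:9]#[N+:1][O-:4].C1C[C:3](=[O:6])C1>>Br[C:9]1=[N:1][O:4][C:3]2(CCC2)[O:6]1`

`C[C:9]#[N+:1][O-:4].C1C[C:3](=[O:6])C1>>C[C:9]1=[N:1][O:4][C:3]2(CCC2)[O:6]1`

Taken from left to right as drawn, each of the two reactions is a 1,3-dipolar cycloaddition of a nitrile oxide to a carbonyl group.

The bromo member carries a bromine atom on C9 where the methyl member carries a methyl group. The left-hand side of each reaction holds two molecules: the nitrile oxide, in which C9 is triply bonded to N1, and N1, with a positive formal charge, is bonded to O4, with a negative one; and a four-membered ring ketone, in which C3 is double-bonded to O6. The right-hand side holds one molecule, with a new ring of five atoms, C9, N1, O4, C3 and O6, that shares C3 with the four-membered ring. Two bonds form, C9-O6 and O4-C3. C9-N1 is double on the right-hand side and O6-C3 is single, and the formal charges are gone. On both sides the changed group is bonded directly to C9, an atom whose bonds change.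

The four numbers rest on the structures optimised in the gas phase; for both members the reaction energy is taken between the separate, relaxed molecules of the two sides, right-hand side less left-hand side; lower means more negative or less positive, and a lower member is named only where the two differ by more than 1.0 kcal/mol; the level B3LYP-D3(BJ)/def2-SVP and electronic energy are common to the four reaction energies. The bromo member has a reaction energy of -35.0 kcal/mol in the gas phase, the methyl member one of -32.4 kcal/mol: the bromo member is lower in reaction energy by 2.6 kcal/mol. In a conductor-like polarizable continuum model of acetonitrile the reaction energy of the bromo member is -32.2 kcal/mol and that of the methyl member -28.8 kcal/mol; the difference comes to 3.4 kcal/mol, and the lower value belongs to the bromo member. The methyl member's reaction energy less the bromo member's equals the energy of an exchange on paper, in which the methyl member's reaction runs forwards and the bromo member's backwards. Between the gas phase and the conductor-like model of acetonitrile the shifts in reaction energy are +2.8 kcal/mol for the bromo member, +3.6 kcal/mol for the methyl member; with its sign, the difference is +2.6 kcal/mol before and +3.4 kcal/mol after the change, 0.8 kcal/mol apart. For 42 counted pairs from 42 reactions of the class, signs aside, the median is 2.7 kcal/mol for a reaction energy's shift and 0.4 kcal/mol for a difference's change, and 0.7 kcal/mol bounds the change in eight pairs out of ten; ranking is possible in the gas phase for 40 pairs: in the conductor-like model of acetonitrile the ranking comes out the same in 37, opposite in none, too close to call in 3; this pair was itself counted for the class. On a further pair from this class, the difference in the gas phase is kept as the estimate in the conductor-like model of acetonitrile, with 0.7 kcal/mol either way covering eight cases out of ten; in 37 of the 40 ranked pairs the lower member stays the same; for a single reaction energy the median shift is 2.7 kcal/mol: at least twice a difference's 0.4 kcal/mol; what is measured is the change of medium, not the error of the continuum model. Held against that rule, this pair's difference changes by 0.8 kcal/mol, outside the rule's 0.7 kcal/mol; the bromo member stays the lower member, in the gas phase and in the conductor-like model of acetonitrile.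

How often such an estimate holds was counted on some computed cases of the class; for further cases it may hold less often.

With the geometries unchanged, a better level, ωB97M-V/def2-TZVP, gives gas-phase reaction energies of -43.3 kcal/mol for the bromo member and -39.4 kcal/mol for the methyl member.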